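Which groups sit on or next to the reacting atoms? The drawing gives `CCC(=O)[N-:8][N+:5](C)=[CH2:4].FC(F)[C:1]#[CH:9]>>CCC(=O)[N:8]1[N:5](C)[CH2:4][C:1](C(F)F)=[CH:9]1`. N8 carries the propanoyl group, N5 carries a methyl group, C4 is a methylene end and C9 bears a hydrogen. Two bonds form: C4-C1 and N8-C9. The product `CCC(=O)[N:8]1[CH:9]=[C:1](C(F)F)[CH2:4][N:5]1C` holds a five-membered ring. The cyanomethyl member keeps the partner `C=[N+](C)[N-]C(=O)CC` and takes the alkyne `[CH:9]#[C:1]CC#N`. The one change stands on C1, an atom that gains a bond. In the difluoromethyl group two fluorines sit on the carbon bound to C1; in the cyanomethyl group a methylene stands between C1 and the cyano group.

What should this change do to the barrier? The forecaster reasoned that both groups would lower the alkyne's empty orbital by induction. The forecaster expected the two fluorines to withdraw somewhat more strongly than the cyano group behind its methylene. It reasoned that the nitrile could weakly assist the developing charge. The forecaster concluded that these small effects would largely cancel, with the two barriers about the same and the difluoromethyl case nominally the lower.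

The level is ωB97M-V/def2-TZVP//B3LYP-D3(BJ)/def2-SVP in the gas phase, the energies are given in electronic energy and a barrier is counted from the separated molecules, unless something else is named. The blind forecast that the two barriers would come out about the same does not hold: the barrier in electronic energy above the separated molecules at ωB97M-V/def2-TZVP//B3LYP-D3(BJ)/def2-SVP in the gas phase for the cyanomethyl member, 11.8 kcal/mol, is higher than that for the difluoromethyl member, 8.9 kcal/mol. On the size of the gap, the blind forecast of 0.6 kcal/mol for the gap between the two barriers in electronic energy above the separated molecules at ωB97M-V/def2-TZVP//B3LYP-D3(BJ)/def2-SVP in the gas phase came out 2.3 kcal/mol too small. Member against member, the barrier in electronic energy above the separated molecules at ωB97M-V/def2-TZVP//B3LYP-D3(BJ)/def2-SVP in the gas phase of the cyanomethyl member lies 2.9 kcal/mol above that of the difluoromethyl member.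

What has to be known next is the geometry around the changed atom, and the bond to ask about is C4-C1. C4-C1 at the transition state of the difluoromethyl member, 2.36 Å, is longer than that bond at the transition state of the cyanomethyl member, 2.31 Å. What of N8-C9, which ends on the terminal carbon C9? The optimised structures show 2.36 Å for C4-C1 and 2.24 Å for N8-C9 at the transition state of the difluoromethyl member, and 2.31 Å for C4-C1 and 2.23 Å for N8-C9 at the transition state of the cyanomethyl member.

Distances alone leave a question open: how far has each bond come? Here by bond order is meant the Wiberg bond order in the IAO basis, at B3LYP-D3(BJ)/def2-SVP. The two members are about the same in the N8-C9 distance, the share of its change in bond order that C4-C1 has made and the share of its change in bond order that N8-C9 has made, all at the transition state. Within the difluoromethyl member, C4-C1 and N8-C9 are about equally far along at the transition state of the difluoromethyl member. The other member gives the matching answer: C4-C1 and N8-C9 are about equally far along at the transition state of the cyanomethyl member. Where on the path do these saddle points stand? The transition state is early in both members.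

Where does each step end? The reaction energy in electronic energy between the separate, relaxed molecules of the two sides at ωB97M-V/def2-TZVP//B3LYP-D3(BJ)/def2-SVP in the gas phase for the cyanomethyl member, -66.6 kcal/mol, is higher than that for the difluoromethyl member, -70.2 kcal/mol.

How far does the gap hang on the method used for the energies? The barrier in electronic energy above the separated molecules at B3LYP-D3(BJ)/def2-SVP in the gas phase for the difluoromethyl member, 4.2 kcal/mol, is lower than that for the cyanomethyl member, 6.8 kcal/mol.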